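`C[C:5]1=[CH:4][C:6](=O)[C@:7]1(C)C(F)(F)F`

A: Read the ring as drawn. C7 carries a methyl group and a trifluoromethyl group and is bonded to the carbonyl carbon C6 and to C5. C5 carries a methyl group and is doubly bonded to C4. C4 carries one hydrogen and is bonded to C6, so the ring has four atoms. The reaction is `C[C:5]1=[CH:4][C:6](=O)[C@:7]1(C)C(F)(F)F>>C/[C:5]([CH:4]=[C:6]=O)=[C:7](/C)C(F)(F)F`.

B: Which bonds change?

A: C6-C7 breaks. C5-C7 rises to a double bond, C6-C4 rises to a double bond, and C4-C5 drops to a single bond, all in the same step.

The step drawn here, read from left to right, is an electrocyclic ring opening of a cyclobutenone to a vinylketene.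

B: Where do the geometries come from?

A: The saddle point and the minima on both sides were optimised at B3LYP-D3(BJ)/def2-SVP. Every other level is a single point on those geometries.

B: Then how far does the barrier differ from level to level, and how high is it at each? And what of the reaction energy?

A: Barriers are counted from the reactant at its lowest located minimum; unless something else is named they are given in electronic energy, in the gas phase, at B3LYP-D3(BJ)/def2-SVP. I propose we take the levels one functional after another, and within a functional one basis set after another.

B: Begin with the first.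

A: Going from B3LYP-D3(BJ)/def2-SVP to B3LYP/6-31G(d)//B3LYP-D3(BJ)/def2-SVP, in electronic energy in the gas phase, moves the barrier, counted from the reactant at its lowest located minimum, by 0.3 kcal/mol, which counts as about the same.

B: And the next?

A: Going from B3LYP-D3(BJ)/def2-SVP to B3LYP-D3(BJ)/6-31G(d)//B3LYP-D3(BJ)/def2-SVP, in electronic energy in the gas phase, moves the barrier, counted from the reactant at its lowest located minimum, by 0.0 kcal/mol, which counts as about the same.

B: The one after that?

A: Going from B3LYP-D3(BJ)/def2-SVP to PBE0-D3(BJ)/def2-SVP//B3LYP-D3(BJ)/def2-SVP, in electronic energy in the gas phase, raises the barrier, counted from the reactant at its lowest located minimum, by 3.3 kcal/mol.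

B: And then?

A: Going from B3LYP-D3(BJ)/def2-SVP to ωB97X-D/def2-SVP//B3LYP-D3(BJ)/def2-SVP, in electronic energy in the gas phase, raises the barrier, counted from the reactant at its lowest located minimum, by 5.5 kcal/mol.

B: And the last one?

A: Going from B3LYP-D3(BJ)/def2-SVP to ωB97X-D/def2-TZVP//B3LYP-D3(BJ)/def2-SVP, in electronic energy in the gas phase, raises the barrier, counted from the reactant at its lowest located minimum, by 3.6 kcal/mol.

B: Now the barriers themselves, in that order.

A: Keeping the structures of the saddle point and of the minima on both sides as B3LYP-D3(BJ)/def2-SVP gave them, the barrier in electronic energy above the reactant at its lowest located minimum in the gas phase is 28.5 kcal/mol at B3LYP-D3(BJ)/def2-SVP, 28.7 kcal/mol at B3LYP/6-31G(d), 28.5 kcal/mol at B3LYP-D3(BJ)/6-31G(d), 31.8 kcal/mol at PBE0-D3(BJ)/def2-SVP, 34.0 kcal/mol at ωB97X-D/def2-SVP and 32.0 kcal/mol at ωB97X-D/def2-TZVP.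

B: And the reaction energies, from `CC1=CC(=O)[C@]1(C)C(F)(F)F` to `C/C(C=C=O)=C(/C)C(F)(F)F`?

A: The step has a reaction energy in electronic energy between the separate, relaxed molecules of the two sides at B3LYP-D3(BJ)/def2-SVP in the gas phase that comes to 3.1 kcal/mol. Next comes a reaction energy in electronic energy between the separate, relaxed molecules of the two sides at B3LYP/6-31G(d)//B3LYP-D3(BJ)/def2-SVP in the gas phase that comes to 3.7 kcal/mol. Then stands a reaction energy in electronic energy between the separate, relaxed molecules of the two sides at B3LYP-D3(BJ)/6-31G(d)//B3LYP-D3(BJ)/def2-SVP in the gas phase that comes to 3.7 kcal/mol.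

B: And the remaining three levels?

A: The step shows a reaction energy in electronic energy between the separate, relaxed molecules of the two sides at PBE0-D3(BJ)/def2-SVP//B3LYP-D3(BJ)/def2-SVP in the gas phase that comes to 7.9 kcal/mol. Next comes a reaction energy in electronic energy between the separate, relaxed molecules of the two sides at ωB97X-D/def2-SVP//B3LYP-D3(BJ)/def2-SVP in the gas phase that comes to 8.1 kcal/mol. The list closes with a reaction energy in electronic energy between the separate, relaxed molecules of the two sides at ωB97X-D/def2-TZVP//B3LYP-D3(BJ)/def2-SVP in the gas phase that comes to 5.4 kcal/mol.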